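`C/[N:1]=[CH:2]/[CH-:3][N+:7]#[C:4]c1ccccc1`

Which bonds have to be made and broken among N1, C2, C3, N7 and C4? Read them off the reaction as drawn: `C/[N:1]=[CH:2]/[CH-:3][N+:7]#[C:4]c1ccccc1>>C[n:1]1[cH:2][cH:3][n:7][c:4]1-c1ccccc1`. As drawn, from left to right, this step is a ring closure of a C-imidoyl nitrile ylide to an imidazole. You make one new bond, C4-N1, and it closes the open chain on itself. What do you break? No atom leaves its partner; the remaining changes lie in the bond orders. Write the product with localised bonds and you can read them off. C2-N1, a double bond in the reactant, drops to a single bond. C3-C2, a single bond in the reactant, rises to a double bond. C4-N7 starts triple and ends double. Now, what sits at these atoms? N1 carries a methyl group. C2 and C3 each carry one hydrogen. C3 bears the formal negative charge of the reactant and N7 the formal positive charge, and N7 stands between C3 and C4 with no substituent of its own. C4 carries the phenyl group. And the product? It has a five-membered ring and no formal charges. The level is B3LYP-D3(BJ)/def2-SVP throughout, and the kind of energy is electronic; every barrier is taken from the reactant at its lowest located minimum; the structures are the gas-phase ones throughout, and a solvent model is laid on them in single-point calculations. For this step the calculation gives a barrier of 2.0 kcal/mol in the gas phase and of 2.9 kcal/mol in a conductor-like polarizable continuum model of acetonitrile, and the shift is +0.9 kcal/mol. Among the steps counted for the class, 64 in all, eight of ten shifts lie from +0.4 kcal/mol to +1.3 kcal/mol, around a median of +0.9 kcal/mol; this step is one of the counted; it lies within that span. If a further step of this class is in question, its barrier in the gas phase plus 0.9 kcal/mol stands for the one in the conductor-like model of acetonitrile, plus or minus 0.5 kcal/mol, the span's greatest distance from the median; the margin tells how well the one medium's barrier can stand in for the other's, nothing on the continuum model's accuracy; more than half of the median shift is margin here (0.5 kcal/mol of 0.9 kcal/mol): the direction carries to a further step, the size much less so. For the step at hand, 2.0 kcal/mol plus 0.9 kcal/mol gives 2.9 kcal/mol, the very value computed in the conductor-like model of acetonitrile, to the tenth; had nothing been added, 0.9 kcal/mol would lie between the two.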